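`O=[S@@:4]1[O:2][CH2:3][CH:1]=[CH:8][C@@H:9]1c1ccccc1F`

C9 carries an ortho-fluorophenyl group and one hydrogen and is bonded to S4, while C3 is a methylene bonded to O2. The step as drawn is `O=[S@@:4]1[O:2][CH2:3][CH:1]=[CH:8][C@@H:9]1c1ccccc1F>>O=[S:4]=[O:2].Fc1ccccc1/[CH:9]=[CH:8]/[CH:1]=[CH2:3]`. As drawn, from left to right, this step is a retro-hetero-Diels-Alder loss of sulfur dioxide from a sultine to a diene. Left side: one molecule, `O=[S@@:4]1[O:2][CH2:3][CH:1]=[CH:8][C@@H:9]1c1ccccc1F`, with a ring of six atoms running S4, O2, C3, C1, C8, C9 and back to S4. S4 bears a further oxygen outside the ring, on top of its ring bonds to O2 and C9. C1 and C8 each carry one hydrogen and share the ring's one carbon-carbon double bond. S4 and C9 are both drawn as stereocentres. Right side: two molecules. One is sulfur dioxide, `O=[S:4]=[O:2]`, made up of S4, O2 and the oxygen from outside the ring. The other is the diene `[CH2:3]=[CH:1]/[CH:8]=[CH:9]/c1ccccc1F`, an open chain of C3, C1, C8 and C9, with a methylene end at C3 and the ortho-fluorophenyl group at C9. Its C9-C8 double bond is drawn trans. Two bonds are gone: C9-S4 breaks and C3-O2 breaks. No atom pair is newly bonded on the right. C9-C8 rises to a double bond, C1-C3 rises to a double bond and O2-S4 rises to a double bond, while C8-C1 drops to a single bond. Each reaction energy is taken between the separate, relaxed molecules of the two sides; one set of geometries, optimised at B3LYP-D3(BJ)/def2-SVP, serves both levels; the energies are electronic, in the gas phase. This step's reaction energy is 3.2 kcal/mol at B3LYP/def2-SVP and 12.1 kcal/mol at B3LYP-D3(BJ)/def2-SVP: a shift of +8.9 kcal/mol. In this class, with 326 steps counted, the median shift is +7.7 kcal/mol, with eight of ten between +6.0 kcal/mol and +8.9 kcal/mol; this step, one of those counted, lies at the upper end of that span. Given a further step of the class, the class's rule gives its reaction energy at B3LYP-D3(BJ)/def2-SVP as the one at B3LYP/def2-SVP plus 7.7 kcal/mol, give or take 1.7 kcal/mol, that span's farthest reach from its median; the margin is on the shift between the two levels alone, not on how accurate either level is. Applied to this step, the rule turns 3.2 kcal/mol into 10.9 kcal/mol (plus 7.7 kcal/mol); at B3LYP-D3(BJ)/def2-SVP the calculation gives 12.1 kcal/mol, a gap of 1.2 kcal/mol, inside the margin. Oxidised sulfur needs a larger basis than def2-SVP. With the geometries unchanged, a better level, ωB97M-V/def2-TZVP, gives this step a reaction energy of +6.7 kcal/mol.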